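Look at the two ends of the triple bond in `CO[C:7]#[CH:2].c1ccc2c(c1)O[BH:5]O2>>CO/[CH:7]=[CH:2]/[B:5]1Oc2ccccc2O1`: C7 carries a methoxy group through its oxygen, and C2 carries a single hydrogen. The molecule with that triple bond is methoxyethyne, a small terminal alkyne, and the methoxy oxygen is the one atom on it besides carbon and hydrogen. The other molecule is catecholborane. Its boron, B5, carries the hydrogen H5 and two oxygens. Those oxygens sit on neighbouring carbons of a benzene ring, so B5 stands in a five-membered ring made of itself, both oxygens and the two benzene carbons that hold them. In this step B5 goes to the hydrogen-bearing end of the alkyne, where C2-B5 forms. H5 goes to the other end, the one with the methoxy group: B5-H5 breaks and C7-H5 forms. C2-C7 drops to a double bond. In the product C7 bears the former H5 beside its methoxy group, C2 bears B5 beside its own hydrogen, and the double bond between them is drawn in the (E) form.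

The numbers of 32 reactions of our own computing, each, as drawn, a hydroboration of an alkyne by a free monomeric borane, boron and hydrogen adding to one side over four centres, stand together on a card (a summary in numbers, counted over reactions of one class) of this reaction's class; they all pair a terminal alkyne with dimethylborane, or methoxyethyne with catecholborane; where a reaction has more than one path, the card counts the one that forms the new stereogenic double bond in the (E) form. All energies here are electronic, at ωB97M-V/def2-TZVP//B3LYP-D3(BJ)/def2-SVP in the gas phase, and a barrier is measured from the separated molecules. Half of the card's barriers lie under 1.6 kcal/mol, half over it; the middle eight tenths reach from 0.0 kcal/mol to 3.4 kcal/mol. With each member left out in turn, the median of the others misses its barrier by 1.6 kcal/mol on the mean and comes within two kcal/mol for 84% of them. This reaction's own estimate, made without it, is 1.6 kcal/mol. Computed, this reaction's barrier comes to 21.6 kcal/mol. Held against the range that eight in ten of the card's barriers fill, this barrier lies over its upper end. Estimate and calculation lie 20.0 kcal/mol apart, the estimate too low; on the mean the card errs by 1.6 kcal/mol, so this miss is the larger. At the saddle point, in eight of ten of the card's reactions C2-B5 measures between 1.74 Å and 1.82 Å; the card's estimate is 1.77 Å, the calculated length 1.69 Å; in eight of ten of the card's reactions C7-H5 measures between 1.85 Å and 1.97 Å; the card's estimate is 1.87 Å, the calculated length 1.78 Å; in eight of ten of the card's reactions B5-H5 measures between 1.23 Å and 1.25 Å; the card's estimate is 1.25 Å, the calculated length 1.28 Å.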